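As drawn, the reaction is `O=[C:2]=[CH:3]Cl.CC(C)C=[C:6]=[O:8]>>CC(C)/C=[C:6]1/[C@H:3](Cl)[C:2](=O)[O:8]1`. Two ketenes meet, and each brings one substituent. In `O=[C:2]=[CH:3]Cl`, C3 carries a chlorine and a hydrogen, and its neighbour C2 is the central ketene carbon, with one double bond to C3 and another to an oxygen. In `CC(C)C=[C:6]=[O:8]`, C6 is the central ketene carbon, with one double bond to O8 and another to a carbon that carries a hydrogen and an isopropyl group. Neither molecule holds a ring or a formal charge.

The product `CC(C)/C=[C:6]1\[O:8][C:2](=O)[C@H:3]1Cl` is a four-membered ring of three carbons and one oxygen. Going round it, C6 is bonded to C3, C3 to C2, C2 to O8, and O8 back to C6. C3 still carries its chlorine and its hydrogen, and it is a stereocentre as drawn. C2 still carries its outer oxygen, now as the carbonyl on the ring. C6 still has its double bond to the carbon with the isopropyl group, and that double bond now stands outside the ring.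

Reading across the arrow, the chlorinated ketene gives up its carbon-carbon double bond and the isopropyl ketene gives up its carbon-oxygen double bond. Each partner keeps its other double bond. Two bonds form, one carbon-carbon and one carbon-oxygen, and they join the two molecules at both ends of the new ring. The ring oxygen O8 comes from the isopropyl partner, and the ring carbonyl comes from the chlorinated partner.

Each number in a solvent rests on single points at the gas-phase geometries, in electronic energy at B3LYP-D3(BJ)/def2-SVP, and is set against the gas phase; the barrier is counted from the complex of the two partners; up to 0.5 kcal/mol counts as about the same. The calculation finds a barrier of 21.4 kcal/mol in the gas phase. In acetonitrile the conductor-like model lowers the barrier by 2.8 kcal/mol and SMD lowers it by 3.2 kcal/mol. In toluene the conductor-like model lowers the barrier by 1.5 kcal/mol and SMD lowers it by 1.8 kcal/mol. Of the two solvents in the conductor-like model, acetonitrile gives the lower barrier, by 1.3 kcal/mol. Charges are IAO charges. The labelled atoms are C2 and C3 of the chlorinated ketene and C6 and O8 of the isopropyl ketene: C3-C6 forms, C2-O8 forms, C3-C2 drops to a single bond and C6-O8 drops to a single bond. Signs aside, the labelled atoms bear about as much charge at the transition state as at the reactant end of the path. In every 100 steps computed alike whose labelled atoms bear about as much charge, signs aside, at the transition state, acetonitrile in the conductor-like model lowers the barrier in 51, raises it in 16 and leaves it about the same in 33: this step belongs to the 51 with the lower barrier; in SMD acetonitrile lowers this step's barrier.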